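`CC1(N)NC(=O)[N:6](C)[CH:8]=[CH:9]1`

Bonds that have to change, by label: N6-C9 and C8-C9, in `CC1(N)NC(=O)[N:6](C)[CH:8]=[CH:9]1>>C[C@]1(N)NC(=O)[N@+:6]2(C)[CH-:8][C@H:9]12`. The steps classed with this one are steps that start from one molecule, taken from a public data set and computed anew; they share one pattern of bonds with it: a carbon-nitrogen bond forms and a carbon-carbon double bond becomes a single bond. For the class it counts which bonds change and which of them share an atom, nothing else in the molecule; no member has more than 10 non-hydrogen atoms.

The reactant is a single six-membered ring, a cyclic urea with one carbon-carbon double bond. Going round it: N6, then the carbonyl carbon, then a ring nitrogen that carries a hydrogen, then a saturated carbon with a methyl group and an amino group, then C9, then C8, and back to N6. N6 is a neutral nitrogen with three bonds: to its methyl group, to the carbonyl carbon and to C8. C8 and C9 each carry one hydrogen and share the double bond of the ring. N6 and C9 are both neighbours of C8.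

The new bond N6-C9 joins those two neighbours, and C8-C9 drops to a single bond. The product holds a new three-membered ring of N6, C8 and C9. N6-C9 is also a bond of a five-membered ring made up of N6, the carbonyl carbon, the ring nitrogen, the saturated carbon and C9. N6 now carries a formal positive charge and is bonded to its methyl group, the carbonyl carbon, C8 and C9. C8 bears one hydrogen, two ring bonds and a formal negative charge. C9 bears one hydrogen and three bonds to heavy atoms: N6, C8 and the saturated carbon.

On geometries from B3LYP-D3(BJ)/def2-SVP throughout: electronic energies in the gas phase, with barriers from the minimum at the reactant end of the path. The barrier of this step: 90.8 kcal/mol at M06-2X/def2-TZVP; 88.7 kcal/mol at ωB97M-V/def2-TZVP; the move, -2.1 kcal/mol. The class's own record, 96 steps computed alike: a median move of -1.2 kcal/mol, eight of ten from -2.0 kcal/mol to 0.0 kcal/mol: this step lies under the lower end of that span. An estimate for a next step of the class computed alike: its barrier at M06-2X/def2-TZVP and the class's median on top, 1.2 kcal/mol either way, for the barrier at ωB97M-V/def2-TZVP; eight of ten or more of the counted steps bear that out. Left as it stands, this step's 90.8 kcal/mol at M06-2X/def2-TZVP lies 2.1 kcal/mol from its barrier at ωB97M-V/def2-TZVP; adding the median gives 89.6 kcal/mol and leaves 0.9 kcal/mol: within the allowance; the allowance is the greater distance from the median to an end of the span, so a step past the end nearer the median may still lie within it. The 96 steps counted include this step.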